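`C/[N:5]=[N+:9](\C)[N-:1]C(=O)C(F)(F)F.[CH:8]#[CH:2]>>C[N:5]1[N:9](C)[N:1](C(=O)C(F)(F)F)[CH:2]=[CH:8]1`

`COC(=O)C[N-:1]/[N+:9](C)=[N:5]/C.[CH:8]#[CH:2]>>COC(=O)C[N:1]1[N:9](C)[N:5](C)[CH:8]=[CH:2]1`

The two reactions drawn here belong to one class: read from left to right, each is a 1,3-dipolar cycloaddition of an azimine to an alkyne.

The one change between the two structures is the group on N1: the trifluoroacetyl member has a trifluoroacetyl group there, the (methoxycarbonyl)methyl member a (methoxycarbonyl)methyl group. Everything else is the same in both. The azimine is a chain of three nitrogens: N5, N9 and N1. N5 carries a methyl group and is double-bonded to N9. N9 carries a methyl group and the formal positive charge. N1 carries the formal negative charge and the varied group. The partner is acetylene, with C8 and C2 joined by a triple bond. In both reactions two bonds form, N5-C8 and N1-C2, and no bond breaks. N5-N9 drops to a single bond, and C8-C2 becomes a double bond. The varied group sits on N1, an atom that gains a bond. In the trifluoroacetyl member a carbonyl carbon is bonded to N1 and carries a trifluoromethyl group. In the (methoxycarbonyl)methyl member a methylene carbon is bonded to N1 and carries the methyl ester. Each product is a neutral five-membered ring of N1, N9, N5, C8 and C2, with a methyl group on N5, a methyl group on N9 and the varied group on N1.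

A gap is called only where it is larger than 1.0 kcal/mol; all barriers here are electronic energies in the gas phase; a barrier means, for both members, the height above the separated molecules; the geometries come from B3LYP-D3(BJ)/def2-SVP for both levels. At M06-2X/def2-TZVP the calculation gives 13.4 kcal/mol for the trifluoroacetyl member and 26.6 kcal/mol for the (methoxycarbonyl)methyl member: the two lie 13.2 kcal/mol apart, and the trifluoroacetyl member has the lower barrier. The trifluoroacetyl member's barrier stands at 12.3 kcal/mol and the (methoxycarbonyl)methyl member's at 26.9 kcal/mol at ωB97M-V/def2-TZVP; between the two lies a gap of 14.6 kcal/mol, the trifluoroacetyl member being the lower. The trifluoroacetyl member's barrier moves by -1.1 kcal/mol from M06-2X/def2-TZVP to ωB97M-V/def2-TZVP, the (methoxycarbonyl)methyl member's by +0.3 kcal/mol; the gap between the two, counted as the (methoxycarbonyl)methyl member's barrier less the trifluoroacetyl member's, changes from +13.2 kcal/mol to +14.6 kcal/mol, by 1.4 kcal/mol. Taking the counted pairs of the class together, 570 pairs of 377 reactions, 1.0 kcal/mol is the median size of a barrier's move and 0.4 kcal/mol that of a gap's; eight of ten gaps move by 0.8 kcal/mol or less; 402 of the pairs have a gap that is called at M06-2X/def2-TZVP: at ωB97M-V/def2-TZVP the order is kept in 358 of these, turned round in none and too close to call in 44; this pair is among those counted. With a further pair of the class in view, carry the gap over from M06-2X/def2-TZVP to ωB97M-V/def2-TZVP unchanged and allow 0.8 kcal/mol, which covers eight cases of ten; the barriers themselves move at least twice as far: 1.0 kcal/mol in the median against 0.4 kcal/mol; how true either level is lies outside these numbers. With 1.4 kcal/mol, the move of this pair's gap lies beyond the 0.8 kcal/mol that eight of ten keep; the trifluoroacetyl member has the lower barrier at M06-2X/def2-TZVP and at ωB97M-V/def2-TZVP alike: the order holds.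

How often such an estimate holds was counted on some computed cases of the class; for further cases it may hold less often.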